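How high is the barrier for turning the pyridine ring about its bond to the fused ring system in this molecule?

`[n:9]1(C2C[CH2:7]2)c2c([n:8][c:6]1-[c:5]1[c:3]([CH3:4])c(F)cn[cH:1]1)cc(c(F)c2)F`

The moving bond is C5-C6, which joins a carbon of the pyridine ring to the carbon lying between N8 and N9 in the five-membered ring. That ring is fused to a benzene ring with fluorine on adjacent carbons, and a further fluorine sits on the pyridine ring beside C3. A cyclopropyl group hangs from N9. What happens here is a biaryl-type turn through the plane. Around C5-C6, N9 bears a branched alkyl carbon, N8 is bare, C3 bears a methyl group and C1 bears a hydrogen. The source of both geometries and energies is the neural network potential OrbMol v2.

Working from the drawing alone, the forecaster considered the flat form with the methyl on C3 pressed against the lone pair of N8 and the hydrogen on C1 pushed into the cyclopropyl methine on N9. This seemed the better of the available flat arrangements, as the bulky groups stayed on opposite sides, yet both contacts looked tight, with the outward-splayed angles of the five-membered ring offering only some relief. The methyl against the lone pair was judged cheap, for it could turn a hydrogen away and lean back. The hydrogen against the cyclopropyl group was taken as the harsher contact, although that ring could swing its methine hydrogen into the plane and set its carbons above and below. Conjugation between the electron-poor pyridine and the imidazole ring was credited with some stabilisation in the flat form, but too little to overcome these contacts. The forecaster therefore expected a strongly twisted minimum, with the contacts acting together, and a moderate cost for the flat passage, part of it absorbed by bond-angle bending.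

Gas-phase electronic energy is meant, measured from the starting minimum. The turn passes over a saddle point 6.8 kcal/mol above the start. A single starting conformer underlies the barrier. The end lies at 0.5 kcal/mol against the start, which counts as level. The potential was built to copy ωB97M-V in def2-TZVPD. The angle between the two ring planes moves from about 50° through 13° in the transition structure to about 60°. The guess for the twist at the start, 58°, lay about 8° too wide. At the transition state C3 faces N8 and C1 faces N9. The dihedral angle C3-C5-C6-N9 is -165° in the transition structure. Where C3 passes N8, H4···N8 closes to 2.47 Å at the saddle, and where C1 passes N9, the nearest approach is H1···C7 at 2.26 Å. The angle C3-C5-C6 reads 120° in the transition state, against 121° in the first minimum and 122° in the second minimum, and C5-C6 passes from 1.47 Å in the first minimum to 1.48 Å at the transition state and to 1.48 Å in the second minimum. A second flat form, C3 beside N9, was left out. On the barrier the forecaster offered 6.0 kcal/mol, which is 0.8 kcal/mol too low.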